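`c1coc([C:4]2=[CH:3][CH:6]=[CH:2][CH2:7][S:5]2)c1`

A furan ring sits on C4, the ring carbon that is bonded to sulfur S5 and doubly bonded to C3. The other neighbour of S5 is C7, a methylene group and the one saturated carbon of the six-membered ring. C3, C6 and C2 each carry one hydrogen and no other group. The reaction as drawn is `c1coc([C:4]2=[CH:3][CH:6]=[CH:2][CH2:7][S:5]2)c1>>c1coc([C:4](=[S:5])/[CH:3]=[CH:6]\[CH:2]=[CH2:7])c1`. As drawn, from left to right, this step is a six-electron ring opening of a 2H-thiopyran, in which the bond from sulfur to the saturated ring carbon breaks, to an open-chain thiocarbonyl compound with a cis middle double bond.

The changes can be read straight off the two drawings. S5-C7 breaks. S5-C4, C7-C2 and C6-C3 each rise to a double bond, while C2-C6 and C3-C4 each drop to a single bond. On the open-chain side the furan sits on the thiocarbonyl carbon C4, and C7 ends the chain as a terminal methylene.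

The forecaster reasoned that one breaking bond and no new single bond would make this one concerted motion of the ring electrons. It expected one transition state and no intermediate along the way. The forecaster argued that a weak carbon-sulfur double bond would pay back poorly for the lost carbon-sulfur single bond. It thought the furan on C4 should help a little by spreading out the new thiocarbonyl. The forecaster concluded that the ring should be favoured and the opening uphill. The forecaster reasoned that an uphill step should have a late transition state with the sulfur-carbon bond already long.

Now to what the calculation shows on the way up. The level is B3LYP-D3(BJ)/def2-SVP in the gas phase, the energies are given in electronic energy and a barrier is counted from the minimum at the reactant end of the path, unless something else is named. The charges are IAO charges and the bond orders are of Wiberg's kind, in the IAO basis.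

The bond to watch along the path is S5-C7, the link between sulfur and the saturated carbon. The point at 49% of the stretch of the path in which the bonds change has an electronic energy at B3LYP-D3(BJ)/def2-SVP in the gas phase of 22.9 kcal/mol above the minimum at the reactant end of the path, with 2.40 Å for S5-C7 (bond order 0.56).

Where does the transition state lie? 70% of the stretch of the path in which the bonds change lies before the transition state. The blind forecast that the transition state would be late holds: judged by how far the bond change has come at the transition state, 74% (under 40% early, over 60% late), the transition state is late; the per cent of the stretch says where it lies on the way, which is another measure.

The height of that pass comes out as a barrier of 32.7 kcal/mol in electronic energy above the minimum at the reactant end of the path at ωB97M-V/def2-TZVP//B3LYP-D3(BJ)/def2-SVP in the gas phase. The path's own figure is a barrier of 24.7 kcal/mol in electronic energy above the minimum at the reactant end of the path at B3LYP-D3(BJ)/def2-SVP in the gas phase. The blind forecast of 28.0 kcal/mol for the barrier in electronic energy above the minimum at the reactant end of the path at B3LYP-D3(BJ)/def2-SVP in the gas phase turned out 3.3 kcal/mol too high.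

The same bond, S5-C7, comes up again at the next point. The point at 98% of the stretch of the path in which the bonds change has an electronic energy at B3LYP-D3(BJ)/def2-SVP in the gas phase of 23.2 kcal/mol above the minimum at the reactant end of the path, with 2.84 Å for S5-C7 (bond order 0.12).

The point at 98% of that stretch is not the path's end: its energy stands 3.7 kcal/mol above the minimum at the product end of the path. The calculation gives a reaction energy of 19.5 kcal/mol in electronic energy between the minima at the two ends of the path at B3LYP-D3(BJ)/def2-SVP in the gas phase.

How many stages does the path have? The blind forecast that the path would run in one stage holds: the path has a single stage.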